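`C[S@:3](=O)[O:9][CH2:6][C:5]#[C:7]c1ccc(Br)cc1`

In the sulfinate ester, the sulfur atom S3 carries a methyl group, a doubly bonded oxygen and the singly bonded oxygen O9, and its configuration is drawn as defined. O9 is bonded to the methylene carbon C6, and C6 is bonded to C5 of the alkyne, whose other carbon, C7, bears a para-bromophenyl group. The reaction as drawn is `C[S@:3](=O)[O:9][CH2:6][C:5]#[C:7]c1ccc(Br)cc1>>C[S:3](=O)(=[O:9])[C:7](c1ccc(Br)cc1)=[C:5]=[CH2:6]`. The step drawn here, read from left to right, is a [2,3] rearrangement of a propargyl sulfinate to an allenyl sulfone. Between sulfur and the alkyne, the new bond C7-S3 forms, and C6-O9 breaks. At the saddle point, the reacting atoms S3, O9, C6, C5 and C7 form a ring of five atoms. O9-S3 rises to a double bond, so S3 in the product bears two doubly bonded oxygens, the methyl group and C7. C5-C6 rises to a double bond and C7-C5 drops from a triple to a double bond, which makes C5 the middle carbon of an allene. C6 is the methylene end of that allene, and C7, its other end, bears the sulfonyl and para-bromophenyl groups. Geometries from B3LYP-D3(BJ)/def2-SVP; on them electronic energies in the gas phase, barriers from the reactant at its lowest located minimum. This step's barrier is 33.8 kcal/mol at B3LYP-D3(BJ)/def2-SVP and 28.1 kcal/mol at B3LYP-D3(BJ)/def2-TZVP: it moves by -5.7 kcal/mol. The moves of 85 steps computed alike in its class have the median -6.2 kcal/mol; eight of ten are found in the span from -7.2 kcal/mol to -5.6 kcal/mol: this step lies inside that span. The B3LYP-D3(BJ)/def2-TZVP barrier of a next step computed alike is estimated from its B3LYP-D3(BJ)/def2-SVP barrier by adding the class's median, and 1.0 kcal/mol is the allowance: in the class itself that held for eight of ten or more of the steps. Taken as it is, this step's barrier at B3LYP-D3(BJ)/def2-SVP misses the one at B3LYP-D3(BJ)/def2-TZVP by 5.7 kcal/mol; adding the median gives 27.6 kcal/mol and leaves 0.5 kcal/mol: within the allowance. This step is one of the 85 steps counted.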